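`[Cl:9][C:6][Cl:7].FC(F)(F)[C:1]#[C:5]C1CCC1`

How high is the barrier of the step below, and in which kind of energy and from which starting point is that height quoted? C1 of the triple bond carries a trifluoromethyl group, and C5 carries a cyclobutyl ring. C6 carries the two chlorines Cl7 and Cl9 and nothing else. The step as drawn is `[Cl:9][C:6][Cl:7].FC(F)(F)[C:1]#[C:5]C1CCC1>>FC(F)(F)[C:1]1=[C:5](C2CCC2)[C@:6]1([Cl:9])[Cl:7]`. The two new bonds are C6-C1 and C6-C5, and the product holds a three-membered ring with a double bond between C1 and C5. As drawn, from left to right, this step is an addition of a singlet carbene to an alkyne (a cyclopropene forms).

From the structures one would expect the trifluoromethyl group on C1 to pull electron density out of the triple bond and to raise the barrier. The forecaster reasoned that the cyclobutyl group should partly compensate as a weak donor. The forecaster argued that the two chlorines should stabilise the carbene and leave it a real barrier. The forecaster expected a height somewhat above that of electron-rich partners. The forecaster reasoned that turning a carbene into two single bonds should release a great deal of energy. The forecaster thought that closing a cyclopropene ring and losing part of the triple bond should cost some of that gain. The forecaster expected a strongly downhill step overall.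

Barriers are counted from the separated molecules; unless something else is named they are given in electronic energy, in the gas phase, at ωB97M-V/def2-TZVP//B3LYP-D3(BJ)/def2-SVP. The calculation gives a barrier in electronic energy above the separated molecules at ωB97M-V/def2-TZVP//B3LYP-D3(BJ)/def2-SVP in the gas phase that comes to 3.2 kcal/mol. For this height, the blind forecast of 11.0 kcal/mol for the barrier in electronic energy above the separated molecules at ωB97M-V/def2-TZVP//B3LYP-D3(BJ)/def2-SVP in the gas phase lies 7.8 kcal/mol over the calculated value.

The first correction yields a barrier in electronic energy with zero-point energy above the separated molecules at ωB97M-V/def2-TZVP//B3LYP-D3(BJ)/def2-SVP in the gas phase that comes to 3.9 kcal/mol. Enthalpy comes next, with a barrier in enthalpy above the separated molecules at ωB97M-V/def2-TZVP//B3LYP-D3(BJ)/def2-SVP in the gas phase that comes to 3.8 kcal/mol. The free energy of activation is the Gibbs energy of the transition state minus that of the starting species, at a chosen temperature and standard state. Free energy then brings a barrier in free energy (harmonic, 1 atm) above the separated molecules at ωB97M-V/def2-TZVP//B3LYP-D3(BJ)/def2-SVP in the gas phase that comes to 15.7 kcal/mol. Going from electronic energy to free energy (harmonic, 1 atm) at B3LYP-D3(BJ)/def2-SVP in the gas phase raises the barrier, counted from the separated molecules, by 12.5 kcal/mol. A different treatment of the low modes leads to a barrier in free energy (low modes after Grimme, 1 atm) above the separated molecules at ωB97M-V/def2-TZVP//B3LYP-D3(BJ)/def2-SVP in the gas phase that comes to 16.7 kcal/mol. The standard state is the remaining choice, and it leads to a barrier in free energy (harmonic, 1 M) above the separated molecules at ωB97M-V/def2-TZVP//B3LYP-D3(BJ)/def2-SVP in the gas phase that comes to 13.9 kcal/mol. Combining the low-mode treatment with that standard state yields a barrier in free energy (low modes after Grimme, 1 M) above the separated molecules at ωB97M-V/def2-TZVP//B3LYP-D3(BJ)/def2-SVP in the gas phase that comes to 14.8 kcal/mol.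

The second starting point is the complex of the two partners at the reactant end of the path. Counted from there, the step needs a barrier in electronic energy above the complex of the two partners at ωB97M-V/def2-TZVP//B3LYP-D3(BJ)/def2-SVP in the gas phase that comes to 8.1 kcal/mol. The same zero carries a barrier in free energy (low modes after Grimme, 1 M) above the complex of the two partners at ωB97M-V/def2-TZVP//B3LYP-D3(BJ)/def2-SVP in the gas phase that comes to 9.6 kcal/mol. Counted from the complex of the two partners the barrier in electronic energy at B3LYP-D3(BJ)/def2-SVP in the gas phase is 7.0 kcal/mol higher than counted from the separated molecules. Keep basis-set superposition in mind: with a double-zeta basis, partners that sit close use each other's basis functions, so the complex and the saddle point both come out a few kcal/mol too low relative to the separated molecules.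

Now to where the step leads. The path has a reaction energy of -66.3 kcal/mol in electronic energy between the minima at the two ends of the path at B3LYP-D3(BJ)/def2-SVP in the gas phase. The step shows a reaction energy of -63.0 kcal/mol in electronic energy between the minima at the two ends of the path at ωB97M-V/def2-TZVP//B3LYP-D3(BJ)/def2-SVP in the gas phase. The calculation finds a reaction energy of -68.2 kcal/mol in electronic energy between the separate, relaxed molecules of the two sides at ωB97M-V/def2-TZVP//B3LYP-D3(BJ)/def2-SVP in the gas phase. The blind forecast of -42.0 kcal/mol for the reaction energy in electronic energy between the separate, relaxed molecules of the two sides at ωB97M-V/def2-TZVP//B3LYP-D3(BJ)/def2-SVP in the gas phase lies 26.2 kcal/mol over the calculated value.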